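`O=[CH:8][NH:3]C[CH:4]=[O:1]`

The bonds to be made and broken lie among four atom pairs, C4-N3, O1-C8, N3-C8 and O1-C4, in `O=[CH:8][NH:3]C[CH:4]=[O:1]>>O=[CH:8][O:1][C@H:4]1C[NH:3]1`. Steps of two public data sets, computed anew, with the same pattern of forming, breaking and order-changing bonds between the same elements make up its class.

The reactant is an open chain with a carbonyl group at each end. At one end, C4 is an aldehyde carbon, bearing a hydrogen and doubly bonded to O1. At the other end stands a formamide: N3 carries a hydrogen and is bonded to the formyl carbon C8, which bears its own hydrogen and a doubly bonded oxygen that has no label. One methylene carbon, also unlabelled, links N3 to C4, and none of its bonds stands among those that change. The reacting atoms carry no substituent beyond these: every remaining position on them is hydrogen.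

N3-C8 breaks, and the formyl group leaves nitrogen. O1-C8 forms, and the same formyl group is now attached through O1, so the group passes from N3 to the former aldehyde oxygen. C4-N3 forms, and N3 now binds C4 in place of C8. O1-C4 drops to a single bond. At the saddle point the reacting atoms form a ring of four atoms, C4, N3, C8 and O1.

The product is a formate ester of an aziridine. Its new three-membered ring consists of C4, N3 and the methylene carbon. C4 now bears the formate oxygen O1 and a hydrogen and is drawn as a stereocentre, while N3 keeps its hydrogen.

Gas phase, electronic energies, barriers from the minimum at the reactant end of the path; the geometries come from B3LYP-D3(BJ)/def2-SVP. The barrier of this step: 69.2 kcal/mol at B3LYP/def2-SVP; 68.8 kcal/mol at B3LYP-D3(BJ)/def2-SVP; the move, -0.4 kcal/mol. That move has a median of -0.3 kcal/mol in its class (96 steps computed alike) and runs from -1.0 kcal/mol to +0.2 kcal/mol in eight of ten: this step lies inside that span. A small median move, -0.3 kcal/mol: what counts on a next step of this class computed alike is the allowance, 0.7 kcal/mol around the barrier at B3LYP/def2-SVP with the median added: it held in eight of ten or more of these steps. On this step itself 69.2 kcal/mol with the median added gives 68.9 kcal/mol, 0.1 kcal/mol from the 68.8 kcal/mol at B3LYP-D3(BJ)/def2-SVP: within that allowance; with nothing added the two barriers lie 0.4 kcal/mol apart; this step is itself among the 96 steps counted.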